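The methoxymethyl member, `COC[C:9]([N:4](C)[CH2:5][CH:6]=[CH2:1])=[CH2:8]>>COC/[C:9](=[N:4]\C)[CH2:8][CH2:1][CH:6]=[CH2:5]`, and the 2-pyridyl member, `C[N:4]([CH2:5][CH:6]=[CH2:1])[C:9](c1ccccn1)=[CH2:8]>>C/[N:4]=[C:9](\c1ccccn1)[CH2:8][CH2:1][CH:6]=[CH2:5]`.

The two reactions shown share their class: either one, taken from left to right as drawn, is a Claisen-type [3,3]-sigmatropic rearrangement of an allyl vinyl or allyl aryl ether, sulfide or amine.

One change separates the two structures: the group on C9 is methoxymethyl in the methoxymethyl member and 2-pyridyl in the 2-pyridyl member. Each left-hand side is an allyl vinyl amine: N4 carries a methyl group, the allyl chain C5, C6, C1 and the vinyl carbon C9, with C8 as the methylene end of that vinyl unit. Each right-hand side is an open-chain imine: C9 is double-bonded to N4 and carries the four-carbon chain C8, C1, C6, C5, which ends in a terminal alkene. The bond changes are the same in both members. C8-C1 is a new bond on the right-hand side, and N4-C5 is lost. C9-N4 rises to a double bond and C8-C9 drops to a single bond. C5-C6 rises to a double bond and C6-C1 drops to a single bond. The changed group sits directly on C9 on both sides, so it stands on an atom whose bonds change. The 2-pyridyl ring is attached through the ring carbon next to its nitrogen. The methoxymethyl group is attached through its methylene carbon, with the oxygen one atom beyond that.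

Neither the kind of energy nor the medium changes: each number is an electronic reaction energy in the gas phase; right-hand side less left-hand side, taken between the reactant and the product, each at its lowest located minimum: that is either member's reaction energy; the four numbers rest on the structures optimised at B3LYP-D3(BJ)/def2-SVP; a difference of 1.0 kcal/mol or less is too close to call; above that, the lower reaction energy is the more negative or less positive one.

The methoxymethyl member's reaction energy at B3LYP/def2-SVP amounts to -8.1 kcal/mol, the 2-pyridyl member's to -4.8 kcal/mol: the methoxymethyl member is lower in reaction energy by 3.3 kcal/mol.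

At B3LYP-D3(BJ)/def2-SVP the methoxymethyl member shows a reaction energy of -4.7 kcal/mol, the 2-pyridyl member one of -5.2 kcal/mol; the two differ by 0.5 kcal/mol: too close to call.

Subtracting the methoxymethyl member's reaction energy from the 2-pyridyl member's gives the energy of a formal exchange: the 2-pyridyl member's reaction forwards, the methoxymethyl member's backwards.

The methoxymethyl member's reaction energy shifts by +3.4 kcal/mol between B3LYP/def2-SVP and B3LYP-D3(BJ)/def2-SVP; the 2-pyridyl member's shifts by -0.4 kcal/mol; with its sign, the difference is +3.3 kcal/mol before and -0.5 kcal/mol after the change, 3.8 kcal/mol apart.

Within the class (1,479 counted pairs from 1,517 reactions), this change of level shifts a reaction energy by 1.5 kcal/mol and the difference within a pair by 0.7 kcal/mol, median sizes; in eight pairs out of ten the difference changes by at most 1.5 kcal/mol; ranking is possible at B3LYP/def2-SVP for 1,088 pairs: at B3LYP-D3(BJ)/def2-SVP the ranking comes out the same in 931, opposite in 5, too close to call in 152; that count includes this pair.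

On a further pair from this class, the difference at B3LYP/def2-SVP serves as the estimate at B3LYP-D3(BJ)/def2-SVP, to within 1.5 kcal/mol eight times out of ten; in 931 of the 1,088 ranked pairs the lower member stays the same; one reaction energy alone shifts by 1.5 kcal/mol in the median, at least double the 0.7 kcal/mol of a difference; the 1.5 kcal/mol reflects how the differences scatter, not how accurate either level is.

For this pair the rule is off by 3.8 kcal/mol, a miss outside the 1.5 kcal/mol that covers eight pairs in ten; at B3LYP/def2-SVP the lower reaction energy belongs to the methoxymethyl member; at B3LYP-D3(BJ)/def2-SVP the call is too close.

How often such an estimate holds was counted on some computed cases of the class; for further cases it may hold less often.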